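The bond to make and the bond to break, labels as in `C[NH:4][C:8](=[O:3])/[C:6](N)=[C:9](/N)O>>C[NH:4][C@:9](N)(O)[C:6](N)=[C:8]=[O:3]`: N4-C9 and N4-C8. A class here gathers steps in which the same bonds change; in this step a carbon-nitrogen bond forms, a carbon-nitrogen bond breaks, a carbon-carbon single bond becomes a double bond and a carbon-carbon double bond becomes a single bond; its fellow members are steps that start from one molecule, from two public data sets, recomputed here. In the steps of one class the same bonds change and the same ones share an atom; the members have at most 9 non-hydrogen atoms.

The reactant is one open-chain molecule, a secondary amide: C8 carries O3 as its carbonyl oxygen, N4 as the amide nitrogen, and C6 as its third neighbour. N4 bears a methyl group and one hydrogen. C6 bears an amino group and is joined by a double bond to C9, which bears an amino group and a hydroxyl group. Across that double bond, C8 stands trans to the amino group on C9 and cis to the hydroxyl group. In the step, N4-C9 forms and N4-C8 breaks. C9-C6 drops to a single bond, and C8-C6 rises to a double bond. At the saddle point, N4, C8, C6 and C9 form a four-membered ring, with O3 outside it. The product is a ketene: C8 is doubly bonded to both C6 and O3, and C6 bears its amino group. C9 is now a saturated stereocentre bearing N4 as a methylamino group, an amino group, a hydroxyl group and C6.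

In this class one molecule passes through the saddle point; its barriers here are measured from the minimum at the reactant end of the path, at B3LYP-D3(BJ)/def2-SVP, gas phase, on that level's own geometries and harmonic frequencies. To the electronic barrier is added the change in zero-point energy, the energy that a molecule's vibrations keep even at absolute zero. For this step the calculation gives 43.9 kcal/mol in electronic energy and 42.2 kcal/mol with zero-point energy: its correction is -1.7 kcal/mol. Four in five of 165 counted steps of the class show a correction from -2.9 kcal/mol to -1.1 kcal/mol, median -1.8 kcal/mol; this step's correction lies inside that range. An estimate for a further step of the class: its electronic barrier with 1.8 kcal/mol taken off, give or take 1.1 kcal/mol; at least four counted steps in five bear that out. The rule's answer for this step is 42.1 kcal/mol, the calculated barrier 42.2 kcal/mol; they part by 0.1 kcal/mol: inside the margin.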